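Which bonds have to be made and broken in `C=CC[N+:6](=[CH2:2])[O-:4].C1CC1[CH:8]=[CH2:9]>>C=CC[N:6]1[CH2:2][C@@H:8](C2CC2)[CH2:9][O:4]1`? C2-C8 and O4-C9 are the new bonds on the product side. C2-N6 drops to a single bond, and C8-C9 drops to a single bond; no atom leaves its partner.

As drawn, from left to right, this step is a 1,3-dipolar cycloaddition of a nitrone to an alkene.

What meets on the left side? Two molecules do. The nitrone `C=CC[N+:6](=[CH2:2])[O-:4]` has a formal positive charge on N6 and a formal negative charge on O4. Besides O4 and the methylene carbon C2, N6 carries an allyl group. The alkene `C1CC1[CH:8]=[CH2:9]` has a cyclopropyl group and one hydrogen on C8, and its other end, C9, is a methylene carbon.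

What stands on the right side? The product `C=CC[N:6]1[CH2:2][C@@H:8](C2CC2)[CH2:9][O:4]1` is one neutral molecule, with a saturated ring of five atoms that runs N6, C2, C8, C9, O4.

What sits at each ring atom? N6 bears the allyl group, and it has lost its formal charge, as O4 has. O4 carries ring bonds alone. C2 and C9 are ring methylene carbons, and they flank C8. C8 bears the cyclopropyl group and one hydrogen, and it is a stereocentre, drawn with one configuration.

By reaction energy is meant the difference between the separate, relaxed molecules of the two sides; only the level of the energy changes: the geometries are those of B3LYP-D3(BJ)/def2-SVP; electronic energies in the gas phase are used throughout.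

For this step the calculation gives a reaction energy of -23.3 kcal/mol at B3LYP/def2-SVP and of -29.7 kcal/mol at B3LYP-D3(BJ)/def2-SVP; that is a shift of -6.4 kcal/mol.

In this class, with 482 steps counted, shifts run from -9.0 kcal/mol to -6.1 kcal/mol in eight cases of ten, with a median of -7.4 kcal/mol; this step is among those counted and lies inside that span.

For a further step in this class, the class's rule gives its reaction energy at B3LYP-D3(BJ)/def2-SVP as the one at B3LYP/def2-SVP less 7.4 kcal/mol; the margin is 1.6 kcal/mol (how far the span above reaches from its median); that margin is on the change of level alone.

This step by the rule: -23.3 kcal/mol less 7.4 kcal/mol comes to -30.7 kcal/mol; the value computed at B3LYP-D3(BJ)/def2-SVP is -29.7 kcal/mol; 1.0 kcal/mol apart, inside the margin.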